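How far apart do the two reacting carbons stand at the transition state of this step, and how high is its barrier? The reaction as drawn is `c1c(C)c(cc2ncc(-c3[c:3]c(OC[CH:7]=[CH2:6])c(OC(=O)C)cc3)nc21)C>>Cc1cc2c(nc(cn2)-c2ccc(c3OC[C@H:7]([CH2:6])[c:3]23)OC(C)=O)cc1C`. The drawing shows a closure of a five-membered ring by an aryl radical at an allyl group.

In the reactant, C3 is the benzene-ring carbon that bears the unpaired electron. One neighbour of C3 carries the dimethylquinoxaline group, and the other carries the allyl ether oxygen. The next ring carbon along holds the acetate ester group. In the allyl group, C7 carries one hydrogen and is bonded to the methylene carbon next to the oxygen, while C6 is the terminal carbon.

The drawing shows one new bond, C7-C3, and no bond that breaks. C6-C7 turns into a single bond, and the product has its unpaired electron on C6. The new ring of the product has five members: two benzene-ring carbons, the oxygen, the methylene carbon and the carbon bearing the new radical arm.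

What are the distances at the transition state? The optimised structure shows a C7-C3 distance of 2.30 Å at the saddle point, set beside C7-C3 measuring 1.52 Å at the path's product end. For the allyl bond, the three structures show C6-C7 measuring 1.32 Å at the path's start, a C6-C7 distance of 1.35 Å at the saddle and a C6-C7 distance of 1.48 Å at the product end of the path.

How large is the barrier, and where does the step finish? For the energies, the zero is the minimum on the reactant side, with gas-phase electronic energy. OrbMol v2 (a neural network potential) provided both energies and geometries. The computation finds a barrier that comes to 2.5 kcal/mol. For the whole step it gives a reaction energy of -32.4 kcal/mol between the minima at either end. The path started from a single starting conformer. The potential mimics ωB97M-V/def2-TZVPD.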